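`CC1(C#N)CC[C:1](=[O+:9][O-:7])[CH2:6]C1`

The bonds to be made and broken in this case are H6-O7, which forms, and H6-C6, which breaks, in the reaction `CC1(C#N)CC[C:1](=[O+:9][O-:7])[CH2:6]C1>>C[C@@]1(C#N)CC[C:1]([O:9][OH:7])=[CH:6]C1`. As drawn, from left to right, this step is a 1,4-shift of a hydrogen from the syn alkyl group of a carbonyl oxide to its end oxygen.

The reactant `CC1(C#N)CC[C:1](=[O+:9][O-:7])[CH2:6]C1` is a six-membered carbocycle in which one ring carbon bears a methyl group and a cyano group. The ring carbon opposite it, C1, carries the carbonyl oxide unit. C1 is double-bonded to O9, O9 is bonded to O7, and as drawn O9 holds the formal positive charge and O7 the negative one. C6 is the ring carbon next to C1, and H6 is one of its two hydrogens. The product `C[C@]1(C#N)C[CH:6]=[C:1]([O:9][OH:7])CC1` has no formal charges. O7 now carries the former H6, and the chain from C1 runs through O9 and O7 to that hydrogen. In it C6-C1 rises to a double bond and C1-O9 drops to a single bond, while the methyl group and the cyano group stay on their ring carbon.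

The drawing leaves open how high the path runs between these two structures and where along it the saddle point lies; the calculation has to answer both. The discussion here keeps to what the computed structures and energies show: distances, bond orders and energies at chosen points.

To follow this on the computed path one convention is needed: the level is B3LYP-D3(BJ)/def2-SVP in the gas phase, the energies are given in electronic energy and a barrier is counted from the minimum at the reactant end of the path, unless something else is named. By bond order is meant the Wiberg bond order in the IAO basis, by charge the IAO charge. Along the path the bonds change in one stage.

The bonds to look at on the climb are H6-O7 and H6-C6: the point at 27% of the stretch of the path in which the bonds change has an electronic energy at B3LYP-D3(BJ)/def2-SVP in the gas phase of 13.1 kcal/mol above the minimum at the reactant end of the path, with 1.52 Å for H6-O7 (bond order 0.23), 1.23 Å for H6-C6 (0.65). Where does the transition state lie? The transition state lies at 35% of the stretch of the path in which the bonds change. How much of the change in bond order has been made at that saddle point? The two forming and breaking bonds have made 43% of their change in bond order at the transition state, on average: by that measure (under 40% early, over 60% late) it is central; where it lies on the way, in per cent of the stretch, is another measure. How high is the barrier? The climb to the transition state comes out as a 15.1 kcal/mol barrier above the minimum at the reactant end of the path, in electronic energy at B3LYP-D3(BJ)/def2-SVP in the gas phase. Beside it stands a 14.7 kcal/mol barrier above the minimum at the reactant end of the path, in electronic energy at ωB97M-V/def2-TZVP//B3LYP-D3(BJ)/def2-SVP in the gas phase.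

Beyond the transition state the atoms to look at are again H6, O7 and C6: the point at 96% of the stretch of the path in which the bonds change has an electronic energy at B3LYP-D3(BJ)/def2-SVP in the gas phase of 9.6 kcal/mol below the minimum at the reactant end of the path, with 0.98 Å for H6-O7 (bond order 0.81), 2.02 Å for H6-C6 (0.05). The point at 96% of that stretch is not the path's end: its energy stands 9.1 kcal/mol above the minimum at the product end of the path. The step as a whole comes to a -18.7 kcal/mol reaction energy between the minima at the two ends of the path, in electronic energy at B3LYP-D3(BJ)/def2-SVP in the gas phase.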